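Notes to self on the ring contraction of `CN(N)[c:9]1[n:7][cH:2][cH:4]o1`. Reading the drawing: the reactant is a five-membered ring holding one oxygen and one nitrogen, N7. C9 sits between these two ring heteroatoms and also carries the exocyclic nitrogen, which bears a methyl group and an amino group. C4 is a ring carbon with one hydrogen, bonded to the ring oxygen and to C2. C2 also has one hydrogen and is bonded to N7. With labels the step is `CN(N)[c:9]1o[cH:4][cH:2][n:7]1>>CN(N)[C:9]12O[CH:4]1[CH:2]=[N:7]2`.

What must happen to reach `CN(N)[C:9]12[N:7]=[CH:2][CH:4]1O2`? C9 and C4 both hang on the same oxygen, and C9-C4 forms, so a three-membered ring with that oxygen closes across the old ring, leaving a four-membered ring of C9, C4, C2 and N7 fused to it. In the drawing C4-C2 drops to a single bond, C2-N7 rises to a double bond, and C9-N7 drops to a single bond. At the saddle point C9 and C4 form a ring of three atoms with the spectator oxygen, while the reacting atoms C9, C4, C2 and N7 form the four-membered ring.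

Questions to carry along: how high is the climb to this saddle point, how does the product end compare with the start, and how much does the barrier move when the level is changed while the structures stay as optimised?

Convention for these notes: what follows is electronic energy at B3LYP-D3(BJ)/def2-SVP in the gas phase wherever nothing else is named, with each barrier counted from the minimum at the reactant end of the path. For the climb the calculation gives an 86.9 kcal/mol barrier in electronic energy above the minimum at the reactant end of the path at B3LYP-D3(BJ)/def2-SVP in the gas phase. For the product end it gives a reaction energy of 75.8 kcal/mol in electronic energy between the minima at the two ends of the path at B3LYP-D3(BJ)/def2-SVP in the gas phase.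

Now the other levels, one name at a time. Leaving the basis set as it is, the calculation gives an 87.0 kcal/mol barrier in electronic energy above the minimum at the reactant end of the path at B3LYP/def2-SVP//B3LYP-D3(BJ)/def2-SVP in the gas phase, alongside a reaction energy of 76.0 kcal/mol in electronic energy between the minima at the two ends of the path at B3LYP/def2-SVP//B3LYP-D3(BJ)/def2-SVP in the gas phase. For the shift, going from B3LYP-D3(BJ)/def2-SVP to B3LYP/def2-SVP//B3LYP-D3(BJ)/def2-SVP, in electronic energy in the gas phase, moves the barrier, counted from the minimum at the reactant end of the path, by 0.2 kcal/mol, which counts as about the same.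

Next level in line: here the calculation gives an 84.2 kcal/mol barrier in electronic energy above the minimum at the reactant end of the path at M06-2X/def2-TZVP//B3LYP-D3(BJ)/def2-SVP in the gas phase, alongside a reaction energy of 71.3 kcal/mol in electronic energy between the minima at the two ends of the path at M06-2X/def2-TZVP//B3LYP-D3(BJ)/def2-SVP in the gas phase. For the shift, going from B3LYP-D3(BJ)/def2-SVP to M06-2X/def2-TZVP//B3LYP-D3(BJ)/def2-SVP, in electronic energy in the gas phase, lowers the barrier, counted from the minimum at the reactant end of the path, by 2.6 kcal/mol.

Remaining level: the calculation gives an 82.4 kcal/mol barrier in electronic energy above the minimum at the reactant end of the path at ωB97M-V/def2-TZVP//B3LYP-D3(BJ)/def2-SVP in the gas phase, alongside a reaction energy of 69.6 kcal/mol in electronic energy between the minima at the two ends of the path at ωB97M-V/def2-TZVP//B3LYP-D3(BJ)/def2-SVP in the gas phase. For the shift, going from B3LYP-D3(BJ)/def2-SVP to ωB97M-V/def2-TZVP//B3LYP-D3(BJ)/def2-SVP, in electronic energy in the gas phase, lowers the barrier, counted from the minimum at the reactant end of the path, by 4.4 kcal/mol.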